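Three bonds have to be made and two have to be broken in `CO[CH:5]=[CH2:8].O=[N+]([O-])c1cccc([C:7](=[O:6])[O:9][OH:3])c1>>CO[C@@H:5]1[CH2:8][O:3]1.O=[N+]([O-])c1cccc([C:7]([OH:6])=[O:9])c1`: C8-O3, C5-O3 and H3-O6 form, while O3-H3 and O3-O9 break. The step drawn here, read from left to right, is an epoxidation of an alkene by a peracid (the Prilezhaev reaction).

On the left stand two molecules. In `[CH2:8]=[CH:5]OC` a carbon-carbon double bond joins C5, which carries the methoxy group, to C8, a methylene end. In `[O:6]=[C:7]([O:9][OH:3])c1cccc([N+](=O)[O-])c1` a benzene ring carries a nitro group and, meta to it, C7. C7 holds O6 by a double bond and O9 by a single bond; O9 is bonded to O3, and O3 carries H3. Each bond named above touches O3 or H3.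

On the right, O3 bridges C5 and C8, and C5 still carries the methoxy group. The former H3 is bonded to O6, C7 holds O9 by a double bond, and O3 is no longer bonded to O9. O9-C7 rises to a double bond, C7-O6 drops to a single bond and C8-C5 drops to a single bond. The nitro group and the benzene ring are drawn alike on both sides.

The distances to watch run from O3 to C8 and to C5, and from H3 to O6, beside the two bonds that O3 has to lose. The level is B3LYP-D3(BJ)/def2-SVP in the gas phase and the energies are given in electronic energy, unless something else is named; a barrier is counted from the complex of the two partners. The charges are IAO charges and the bond orders are of Wiberg's kind, in the IAO basis. In the calculation, the point at 2% of the stretch of the path in which the bonds change has an electronic energy at B3LYP-D3(BJ)/def2-SVP in the gas phase of 8.7 kcal/mol above the complex of the two partners, with 2.37 Å for C8-O3 (bond order 0.08), 2.60 Å for C5-O3 (0.04), 1.77 Å for H3-O6 (0.09), 0.99 Å for O3-H3 (0.76), 1.53 Å for O3-O9 (0.86).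

Where on the path does the transition state lie? The transition state comes at 23% of the stretch of the path in which the bonds change. The calculation puts the climb to it at a barrier of 13.8 kcal/mol at B3LYP-D3(BJ)/def2-SVP in the gas phase, in electronic energy, above the complex of the two partners. Beside it stands a barrier of 23.2 kcal/mol at ωB97M-V/def2-TZVP//B3LYP-D3(BJ)/def2-SVP in the gas phase, in electronic energy, above the complex of the two partners.

How far have the bonds come at this saddle point? Judged by how far the bond changes have come at the transition state, 21% on average (under 40% early, over 60% late), the transition state is early; the per cent of the stretch says where it lies on the way, which is another measure.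

Which has come further by then, C8-O3 or C5-O3? C8-O3 is further along than C5-O3 at the transition state.

And of the two bonds that O3 has to lose? At the transition state, O3-H3 is less advanced than O3-O9.

Do the bonds at O3 change together or one after the other? Along the path C5-O3 lags behind C8-O3, and along the path O3-O9 changes before O3-H3.

How do H3-O6 and O3-H3, the two bonds that move H3, go with each other? Along the path H3-O6 and O3-H3 change together.

At what place on the path does each bond make its change? O3-O9 has made half of its change by 26% of the stretch of the path in which the bonds change, C8-O3 has made half of its change by 32% of that stretch, and C5-O3 has made half of its change by 76% of that stretch. For H3, H3-O6 has made half of its change by 83% of that stretch, and O3-H3 has made half of its change by 84% of that stretch. The path runs in two stages through a single transition state, with no minimum between them.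

The bonds to look at next are O3-O9 and C8-O3. Along the computed path, the point at 48% of the stretch of the path in which the bonds change has an electronic energy at B3LYP-D3(BJ)/def2-SVP in the gas phase of 2.9 kcal/mol above the complex of the two partners, with 1.68 Å for C8-O3 (bond order 0.74), 2.16 Å for C5-O3 (0.27), 1.64 Å for H3-O6 (0.17), 1.02 Å for O3-H3 (0.70), 2.09 Å for O3-O9 (0.17).

The path goes on beyond the point at 48% of that stretch: the energy there is still 59.1 kcal/mol above the minimum at the product end of the path. The calculation finds a -56.2 kcal/mol reaction energy at B3LYP-D3(BJ)/def2-SVP in the gas phase, in electronic energy, between the minima at the two ends of the path.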